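The forecaster could see the two structures, `[C-:2]#[N+:7][c:8]1ccc(C(F)F)cc1` and `N#Cc1ccc(C(F)F)cc1`, together with the bonds that change, the level and the medium. It could see no energy, no length and no bond order from the calculation.

What do the drawings themselves say? A benzene ring carries two groups at opposite positions. One is the difluoromethyl group. The other is attached through nitrogen: ring carbon C8 is bonded to N7, and N7 is bonded to the terminal carbon C2. N7 bears the formal positive charge and C2 the formal negative one. In the product, C8 is bonded to C2 and N7 is the terminal atom. The new bond C8-C2 forms and C8-N7 breaks, while the difluoromethyl group and the ring keep their connections.

The step drawn here, read from left to right, is a rearrangement of an isocyanide to a nitrile.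

What did the forecaster make of this? The forecaster pictured the aryl group passing from N7 to C2 with C8 bridged between them. It expected the cyano unit to stay essentially intact during that passage. The forecaster reasoned that the migrating carbon would take on some negative charge at the saddle point, and that a group drawing electrons from the ring would ease this a little. It judged the difluoromethyl group to be a moderate group of that kind. The barrier should then lie slightly under that of the unsubstituted aryl isocyanide.

What of the saddle point's shape? The forecaster expected both partial bonds to be long at the bridged point. The forecaster assumed a strongly exothermic step, and it reasoned that this would pull the saddle point toward the reactant. The transition state should therefore come early, with C8-N7 still shorter than C8-C2.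

How high is the climb? What follows is electronic energy at ωB97M-V/def2-TZVP on geometries from B3LYP-D3(BJ)/def2-SVP in the gas phase wherever nothing else is named, with each barrier counted from the reactant at its lowest located minimum. With the saddle point and the minima on both sides kept as optimised at B3LYP-D3(BJ)/def2-SVP, the barrier in electronic energy above the reactant at its lowest located minimum in the gas phase comes to 42.3 kcal/mol at B3LYP-D3(BJ)/def2-SVP, 39.2 kcal/mol at B3LYP-D3(BJ)/6-31G(d), 41.3 kcal/mol at PBE0-D3(BJ)/def2-SVP, 38.6 kcal/mol at ωB97X-D/6-311+G(d,p) and 37.3 kcal/mol at ωB97M-V/def2-TZVP. The blind forecast of 36.0 kcal/mol for the barrier in electronic energy above the reactant at its lowest located minimum at ωB97M-V/def2-TZVP//B3LYP-D3(BJ)/def2-SVP in the gas phase lies 1.3 kcal/mol under the calculated value and counts as a hit.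

Does a surrounding continuum move this height? Going from the gas phase to the SMD (solvation model based on density) continuum model of acetonitrile at B3LYP-D3(BJ)/def2-SVP, in electronic energy, moves the barrier, counted from the reactant at its lowest located minimum, by 0.5 kcal/mol, which counts as about the same. Next comes the second solvent: going from the gas phase to the SMD (solvation model based on density) continuum model of toluene at B3LYP-D3(BJ)/def2-SVP, in electronic energy, moves the barrier, counted from the reactant at its lowest located minimum, by 0.3 kcal/mol, which counts as about the same.

Where does the step end up in energy? The two sides of the drawn equation are separated by a reaction energy in electronic energy between the separate, relaxed molecules of the two sides at ωB97M-V/def2-TZVP//B3LYP-D3(BJ)/def2-SVP in the gas phase that comes to -19.5 kcal/mol.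

How long is the breaking bond at the saddle point? The computed path has C8-N7 at 1.38 Å at the reactant end of the path and C8-N7 at 1.78 Å at the transition state. The forecast of 1.82 Å for C8-N7 is 0.04 Å longer than the calculated value and counts as a hit.

What of the forming bond? The calculation has C8-C2 at 1.44 Å at the product end of the path and C8-C2 at 1.64 Å at the transition state. The forecast of 1.90 Å for C8-C2 is 0.26 Å longer than the calculated value.

How far have the two bonds come at the saddle point? By bond order is meant the Wiberg bond order in the IAO basis, by charge the IAO charge, at B3LYP-D3(BJ)/def2-SVP. The optimised structure carries a bond order of 0.68 for C8-C2 at the transition state and a bond order of 0.45 for C8-N7. C8-C2 stands at 62% of its change in bond order, and C8-N7 stands at 59% of its change in bond order. On average the two forming and breaking bonds stand at 60% of their change in bond order. Along the path the bonds change in one stage. The blind forecast that the transition state would be early does not hold: the saddle point is late.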